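`CC1(C)C[C@H:9]2[N:6]=[N:4][C@:5]1(C)[N:7]=[N:8]2>>CC1(C)C[CH:9]=[N:6][N:4]=[C:5]1C.[N:8]#[N:7]`

`C[C@@]1(S(C)(=O)=O)C[C@@H:9]2[N:6]=[N:4][C@@:5]1(C)[N:7]=[N:8]2>>C[C@@]1(S(C)(=O)=O)C[CH:9]=[N:6][N:4]=[C:5]1C.[N:8]#[N:7]`

The two reactions drawn here belong to one class: read from left to right, each is a retro-Diels-Alder loss of dinitrogen from the bridged adduct of an azine and an alkene or allene.

Same in both: the bicyclic core and the bond changes. The methyl member and the methylsulfonyl member each start from a cage with two bridgeheads, C5 and C9, joined by three bridges of two atoms each. One bridge is the double bond N6-N4, one is the double bond N7-N8, and the third is all carbon: a methylene on the C9 side and a quaternary carbon on the C5 side. C5 bears a methyl group, C9 a hydrogen. Two bonds break, C5-N7 and N8-C9, and no new bond joins atoms that were apart. As drawn, the remaining changes are these: C5-N4 rises to a double bond, C9-N6 rises to a double bond, N6-N4 drops to a single bond, and N7-N8 rises to a triple bond. Products: dinitrogen from N7 and N8, plus a six-membered cyclic azine. The one change sits on the quaternary carbon, which carries two methyl groups in the methyl member; in the methylsulfonyl member a methylsulfonyl group replaces one of them. That carbon is bonded directly to C5, whose bond to N7 breaks, and lies two bonds from C9.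

A barrier means, for both members, the height above the reactant at its lowest located minimum; no structure is optimised anew for either level: the geometries are those of B3LYP-D3(BJ)/def2-SVP; every barrier below is an electronic energy in the gas phase; at 1.0 kcal/mol or less a gap counts as too close to call. At B3LYP-D3(BJ)/def2-SVP, the methyl member has a barrier of 9.8 kcal/mol and the methylsulfonyl member one of 7.3 kcal/mol: the methylsulfonyl member has the lower barrier, by 2.5 kcal/mol. At ωB97M-V/def2-TZVP the barrier is 12.6 kcal/mol for the methyl member and 10.5 kcal/mol for the methylsulfonyl member; the methylsulfonyl member's is the lower by 2.1 kcal/mol. The change from B3LYP-D3(BJ)/def2-SVP to ωB97M-V/def2-TZVP moves the methyl member's barrier by +2.8 kcal/mol and the methylsulfonyl member's by +3.2 kcal/mol; the methylsulfonyl member's barrier less the methyl member's makes a gap of -2.5 kcal/mol before the change and of -2.1 kcal/mol after, a move of 0.4 kcal/mol. With 416 pairs of 385 reactions of this class counted, barriers move by 3.4 kcal/mol in the median, gaps by 0.2 kcal/mol, each taken without its sign; in eight of ten pairs the gap moves by 0.4 kcal/mol at most; 71 of the pairs have a gap that is called at B3LYP-D3(BJ)/def2-SVP: at ωB97M-V/def2-TZVP the order is kept in 56 of these, turned round in none and too close to call in 15; this pair is among those counted. Turning to a further pair of the class, the gap at B3LYP-D3(BJ)/def2-SVP stands for the gap at ωB97M-V/def2-TZVP, give or take 0.4 kcal/mol in eight cases of ten; the barriers themselves move at least twice as far: 3.4 kcal/mol in the median against 0.2 kcal/mol; how true either level is lies outside these numbers. This pair's gap moves by 0.4 kcal/mol, within the allowance of 0.4 kcal/mol; the methylsulfonyl member has the lower barrier at B3LYP-D3(BJ)/def2-SVP and at ωB97M-V/def2-TZVP alike: the order holds.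

How often such an estimate holds was counted on some computed cases of the class; for further cases it may hold less often.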